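The question: trace this step from the drawn structures to its barrier and its end point, `FC(F)(F)[C:4](=[CH2:5])[CH-:7][N+:1]#[C:3]C1OCCO1>>FC(F)(F)[C:4]1=[CH:7][N:1]=[C:3](C2OCCO2)[CH2:5]1`.

How far has the new ring bond come when the system crosses its saddle point?

As drawn, from left to right, this step is a 1,5-electrocyclisation of a C-vinyl nitrile ylide.

Start with the reactant, `FC(F)(F)[C:4](=[CH2:5])[CH-:7][N+:1]#[C:3]C1OCCO1`. It is an open chain of five reacting atoms. C5 is a methylene end, doubly bonded to C4, and C4 bears the trifluoromethyl group. C4 is bonded to C7, which carries one hydrogen and the formal negative charge. C7 is bonded to N1, which carries the formal positive charge, and N1 is triply bonded to C3. C3 bears a five-membered ring with two oxygen atoms, and that ring stays untouched.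

C3 and C5 stand at the two ends of the chain, so joining them closes a ring. The product, `FC(F)(F)[C:4]1=[CH:7][N:1]=[C:3](C2OCCO2)[CH2:5]1`, contains a new five-membered ring with one nitrogen atom. One new bond forms, C3-C5. C4-C5 drops to a single bond, C7-C4 gains double-bond character, and C3-N1 goes from triple to double as drawn.

Two questions are open. Do the two closing carbons differ in charge, and does that charge shift on the way to the saddle point? How far have the other bonds moved by then?

Charges are IAO charges and bond orders are Wiberg bond orders in the IAO basis, at B3LYP-D3(BJ)/def2-SVP. Going in, the chain has C3 with a charge of -0.05 e at the reactant end of the path and C5 with a charge of -0.30 e. At the saddle point the calculation has C3 with a charge of 0.02 e at the transition state and C5 with a charge of -0.32 e.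

The optimised saddle point has a single imaginary frequency of 384i cm-1. Its geometry shows a C3-C5 distance of 2.43 Å at the transition state, and the closed ring shows a C3-C5 distance of 1.51 Å at the product end of the path.

Now the main question. C3-C5 has made 24% of its change in bond order at the transition state, and the computed structure has C3-C5 with a bond order of 0.32. Along the carbon side of the chain stand C4-C5 with a bond order of 1.55 and C7-C4 with a bond order of 1.30. Around the nitrogen stand C3-N1 with a bond order of 1.93 and C7-N1 with a bond order of 1.39. The transition state is early, and the path has a single stage.

How high is the pass? The setting, unless another is named: free energy (low modes after Grimme, 1 atm), M06-2X/def2-TZVP//B3LYP-D3(BJ)/def2-SVP, the gas phase, with a barrier measured from the reactant at its lowest located minimum. The climb comes out as a barrier of 14.2 kcal/mol at M06-2X/def2-TZVP//B3LYP-D3(BJ)/def2-SVP in the gas phase, in free energy (low modes after Grimme, 1 atm), above the reactant at its lowest located minimum.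

Does a continuum medium shift the pass? The barrier, counted from the reactant at its lowest located minimum, moves by 0.8 kcal/mol on the way from the gas phase into the SMD (solvation model based on density) continuum model of acetonitrile, at B3LYP-D3(BJ)/def2-SVP, in electronic energy: the two values count as about the same.

Where does the step end? The path arrives at a reaction energy of -44.4 kcal/mol at M06-2X/def2-TZVP//B3LYP-D3(BJ)/def2-SVP in the gas phase, in free energy (low modes after Grimme, 1 atm), between the reactant and the product, each at its lowest located minimum.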